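`CC(=O)OCc1ccc[c:2]([N:9]=[N+:7]=[N-:8])[n:3]1`

The bonds N3-N8, C2-N9 and N7-N8 are the ones at issue in `CC(=O)OCc1ccc[c:2]([N:9]=[N+:7]=[N-:8])[n:3]1>>CC(=O)OCc1ccc[c:2]2[n:9][n:7][n:8][n:3]12`. As drawn, from left to right, this step is an azide-tetrazole ring closure. The reactant is a pyridine with two substituents, one on each carbon flanking the ring nitrogen N3. C2 carries the azide group, a chain of three nitrogens attached through N9, with N7 in the middle and N8 at the end. As drawn, N7 bears the formal positive charge and N8 the formal negative charge. N9 is joined to C2 by a single bond and to N7 by a double bond, and N7 is joined to N8 by a double bond. The other flanking carbon carries a methylene group whose oxygen belongs to an acetate ester; that carbon is unlabelled, and no bond of the ester group changes between the two drawings. N3 has no substituent in the reactant: it is a two-coordinate ring atom bonded to C2 and to the unlabelled carbon. N3 and N8 are linked through C2, N9 and N7, so a bond between them closes a ring. One bond forms, N3-N8, and no bond breaks as drawn. The product is a fused bicycle: a new five-membered ring of C2, N9, N7, N8 and N3 shares the C2-N3 bond with the six-membered ring. N3 now bears three ring bonds, and the formal charges on N7 and N8 are gone. C2-N9 gains double-bond character, and N7-N8, drawn double in the azide, is now a bond of the new ring. Counted from the reactant at its lowest located minimum: electronic energies, gas phase, geometries from B3LYP-D3(BJ)/def2-SVP throughout. From B3LYP-D3(BJ)/def2-SVP to ωB97M-V/def2-TZVP this step's barrier goes from 20.6 kcal/mol to 19.8 kcal/mol: by -0.8 kcal/mol. The 355 steps of its class computed alike show -0.4 kcal/mol in the median for that change, eight of ten between -1.0 kcal/mol and +0.8 kcal/mol: this step lies inside that span. Between B3LYP-D3(BJ)/def2-SVP and ωB97M-V/def2-TZVP the class's median move is small, -0.4 kcal/mol: on a next step of this class computed alike it is the allowance that counts: 1.2 kcal/mol around the barrier at B3LYP-D3(BJ)/def2-SVP with the median added, as in eight of ten or more of these steps. Held against this step: the sum, 20.2 kcal/mol, lies 0.4 kcal/mol from the barrier at ωB97M-V/def2-TZVP, 19.8 kcal/mol: inside the allowance.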